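I start from the step as drawn: `CO[CH:7]=[CH2:3].Fc1c(F)c(F)c([C:9](=[O:4])[O:5][OH:6])c(F)c1F>>CO[C@H:7]1[CH2:3][O:6]1.Fc1c(F)c(F)c([C:9]([OH:4])=[O:5])c(F)c1F`. C3-O6 forms. C7-O6 forms. H6-O4 forms. O6-H6 breaks. O6-O5 breaks. C3-C7 drops to a single bond. O5-C9 rises to a double bond. C9-O4 drops to a single bond. The methoxy group stays on C7. The ring with its five fluorine atoms stands on C9 on both sides. C3, C7 and O6 make a three-membered ring in the product `CO[C@H]1CO1`. The other product is the acid `O=C(O)c1c(F)c(F)c(F)c(F)c1F`.

As drawn, from left to right, this step is an epoxidation of an alkene by a peracid (the Prilezhaev reaction).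

Now I write down what is open. How high is the saddle point above the two separate molecules? What is the reaction energy? How far do these two numbers differ from level to level?

The saddle point and the minima on both sides were optimised at B3LYP-D3(BJ)/def2-SVP. Every other level I use is a single point on those geometries. The level is B3LYP-D3(BJ)/def2-SVP in the gas phase, the energies are given in electronic energy and a barrier is counted from the separated molecules, unless something else is named.

I begin with the level of the geometries. The step has a barrier of 6.4 kcal/mol above the separated molecules, in electronic energy at B3LYP-D3(BJ)/def2-SVP in the gas phase. It comes with a -48.4 kcal/mol reaction energy between the separate, relaxed molecules of the two sides, in electronic energy at B3LYP-D3(BJ)/def2-SVP in the gas phase.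

I now take one functional at a time, one basis set after the other. What does PBE0-D3(BJ)/def2-SVP give? For the saddle point I get a barrier of 10.3 kcal/mol above the separated molecules, in electronic energy at PBE0-D3(BJ)/def2-SVP//B3LYP-D3(BJ)/def2-SVP in the gas phase. The two sides show a -53.8 kcal/mol reaction energy between the separate, relaxed molecules of the two sides, in electronic energy at PBE0-D3(BJ)/def2-SVP//B3LYP-D3(BJ)/def2-SVP in the gas phase. Set against B3LYP-D3(BJ)/def2-SVP, PBE0-D3(BJ)/def2-SVP//B3LYP-D3(BJ)/def2-SVP raises the barrier, counted from the separated molecules, by 3.9 kcal/mol; both barriers are in electronic energy in the gas phase.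

I keep that functional and change the basis set. What does PBE0-D3(BJ)/def2-TZVP give? The saddle point stands at a barrier of 11.2 kcal/mol above the separated molecules, in electronic energy at PBE0-D3(BJ)/def2-TZVP//B3LYP-D3(BJ)/def2-SVP in the gas phase. The two sides show a -51.2 kcal/mol reaction energy between the separate, relaxed molecules of the two sides, in electronic energy at PBE0-D3(BJ)/def2-TZVP//B3LYP-D3(BJ)/def2-SVP in the gas phase. Set against B3LYP-D3(BJ)/def2-SVP, PBE0-D3(BJ)/def2-TZVP//B3LYP-D3(BJ)/def2-SVP raises the barrier, counted from the separated molecules, by 4.8 kcal/mol; both barriers are in electronic energy in the gas phase.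

On to the next functional. How high is the saddle point with ωB97X-D/def2-SVP? I note a barrier of 16.1 kcal/mol above the separated molecules, in electronic energy at ωB97X-D/def2-SVP//B3LYP-D3(BJ)/def2-SVP in the gas phase. Beside it goes a -54.2 kcal/mol reaction energy between the separate, relaxed molecules of the two sides, in electronic energy at ωB97X-D/def2-SVP//B3LYP-D3(BJ)/def2-SVP in the gas phase. Set against B3LYP-D3(BJ)/def2-SVP, ωB97X-D/def2-SVP//B3LYP-D3(BJ)/def2-SVP raises the barrier, counted from the separated molecules, by 9.7 kcal/mol; both barriers are in electronic energy in the gas phase.

Again I change the basis set alone. And with ωB97X-D/def2-TZVP? I note a barrier of 17.0 kcal/mol above the separated molecules, in electronic energy at ωB97X-D/def2-TZVP//B3LYP-D3(BJ)/def2-SVP in the gas phase. Beside it goes a -51.3 kcal/mol reaction energy between the separate, relaxed molecules of the two sides, in electronic energy at ωB97X-D/def2-TZVP//B3LYP-D3(BJ)/def2-SVP in the gas phase. Set against B3LYP-D3(BJ)/def2-SVP, ωB97X-D/def2-TZVP//B3LYP-D3(BJ)/def2-SVP raises the barrier, counted from the separated molecules, by 10.6 kcal/mol; both barriers are in electronic energy in the gas phase.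

One level remains. What does M06-2X/def2-TZVP give? The step has a barrier of 21.0 kcal/mol above the separated molecules, in electronic energy at M06-2X/def2-TZVP//B3LYP-D3(BJ)/def2-SVP in the gas phase. It comes with a -53.8 kcal/mol reaction energy between the separate, relaxed molecules of the two sides, in electronic energy at M06-2X/def2-TZVP//B3LYP-D3(BJ)/def2-SVP in the gas phase. Set against B3LYP-D3(BJ)/def2-SVP, M06-2X/def2-TZVP//B3LYP-D3(BJ)/def2-SVP raises the barrier, counted from the separated molecules, by 14.6 kcal/mol; both barriers are in electronic energy in the gas phase.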